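Here is the step on the board, and we read it slowly: `COc1ccc(-c2cc(C)[c:1]([N:4]=[N+:2]=[N-:7])[n:8]c2)cc1>>COc1ccc(-c2cc(C)[c:1]3[n:8](c2)[n:7][n:2][n:4]3)cc1`. C1 carries the azide group through N4, with N2 in the middle of the chain and N7 at its end. Right beside C1 stands the ring nitrogen N8. On the other side of C1 stands the ring carbon that bears the methyl group. The methoxyphenyl group hangs on the ring one carbon away from N8. On the right-hand side of the board the open chain is gone. N7 is now bonded to N8, so a ring closes through C1, N4, N2, N7 and N8. The product has a five-membered ring fused to the six-membered ring that carried the azide group. The step drawn here, read from left to right, is an azide-tetrazole ring closure.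

Let us put down what we want to ask of this step. How high is the saddle point between the two structures? What happens to that height when we go from one kind of energy to another? What happens when we keep the geometries and change the method? And where does the step end, relative to where it began?

The level is ωB97M-V/def2-TZVP//B3LYP-D3(BJ)/def2-SVP in the gas phase, the energies are given in electronic energy and a barrier is counted from the reactant at its lowest located minimum, unless something else is named. On that footing the calculation arrives at a barrier of 19.5 kcal/mol in electronic energy above the reactant at its lowest located minimum at ωB97M-V/def2-TZVP//B3LYP-D3(BJ)/def2-SVP in the gas phase.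

That is the bare electronic number, and we go up the ladder from it one term at a time. Zero-point energy comes in, and the board carries a barrier of 19.0 kcal/mol in electronic energy with zero-point energy above the reactant at its lowest located minimum at ωB97M-V/def2-TZVP//B3LYP-D3(BJ)/def2-SVP in the gas phase. Enthalpy is the next column, and there we write a barrier of 18.4 kcal/mol in enthalpy above the reactant at its lowest located minimum at ωB97M-V/def2-TZVP//B3LYP-D3(BJ)/def2-SVP in the gas phase. We can take that same move at a second level, where going from electronic energy to enthalpy at B3LYP-D3(BJ)/def2-SVP in the gas phase lowers the barrier, counted from the reactant at its lowest located minimum, by 1.1 kcal/mol. Free energy with harmonic modes stands at a barrier of 19.9 kcal/mol in free energy (harmonic, 1 atm) above the reactant at its lowest located minimum at ωB97M-V/def2-TZVP//B3LYP-D3(BJ)/def2-SVP in the gas phase. Treating the low modes after Grimme, we get a barrier of 19.7 kcal/mol in free energy (low modes after Grimme, 1 atm) above the reactant at its lowest located minimum at ωB97M-V/def2-TZVP//B3LYP-D3(BJ)/def2-SVP in the gas phase.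

A standard state for the free energy of dissolved species is a reference concentration, fixed by convention, at which each species is counted. On that standard state the harmonic treatment gives a barrier of 19.9 kcal/mol in free energy (harmonic, 1 M) above the reactant at its lowest located minimum at ωB97M-V/def2-TZVP//B3LYP-D3(BJ)/def2-SVP in the gas phase. The Grimme treatment on the same standard state gives a barrier of 19.7 kcal/mol in free energy (low modes after Grimme, 1 M) above the reactant at its lowest located minimum at ωB97M-V/def2-TZVP//B3LYP-D3(BJ)/def2-SVP in the gas phase.

Now the geometries stay fixed on the board and only the method changes. With the saddle point and the minima on both sides kept as optimised at B3LYP-D3(BJ)/def2-SVP, the barrier in electronic energy above the reactant at its lowest located minimum in the gas phase comes to 19.8 kcal/mol at B3LYP-D3(BJ)/def2-SVP, 19.8 kcal/mol at B3LYP-D3(BJ)/def2-TZVP, 20.7 kcal/mol at M06-2X/6-31G(d), 19.4 kcal/mol at PBE0-D3(BJ)/def2-TZVP and 19.5 kcal/mol at ωB97M-V/def2-TZVP. We can write each shift down against the level of the geometries. To begin with, from B3LYP-D3(BJ)/def2-SVP to B3LYP-D3(BJ)/def2-TZVP//B3LYP-D3(BJ)/def2-SVP the barrier, counted from the reactant at its lowest located minimum, moves by 0.0 kcal/mol: the two values count as about the same; both barriers are in electronic energy in the gas phase. Staying with the shifts, from B3LYP-D3(BJ)/def2-SVP to M06-2X/6-31G(d)//B3LYP-D3(BJ)/def2-SVP the barrier, counted from the reactant at its lowest located minimum, moves by 0.9 kcal/mol: the two values count as about the same; both barriers are in electronic energy in the gas phase. And for the last one, from B3LYP-D3(BJ)/def2-SVP to PBE0-D3(BJ)/def2-TZVP//B3LYP-D3(BJ)/def2-SVP the barrier, counted from the reactant at its lowest located minimum, moves by 0.4 kcal/mol: the two values count as about the same; both barriers are in electronic energy in the gas phase.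

That leaves the end of the path. The closure comes with a reaction energy of -6.0 kcal/mol in electronic energy between the minima at the two ends of the path at ωB97M-V/def2-TZVP//B3LYP-D3(BJ)/def2-SVP in the gas phase. The same two minima also show a reaction energy of 0.1 kcal/mol in electronic energy between the minima at the two ends of the path at B3LYP-D3(BJ)/def2-SVP in the gas phase.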